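Bonds to account for in `[CH:6]#[N+:1][S-:7].COC[C:4]#[N:5]>>COC[c:4]1[s:7][n:1][cH:6][n:5]1`: C6-N5 forms, S7-C4 forms, and that is the whole list of new bonds. As drawn, from left to right, this step is a 1,3-dipolar cycloaddition of a nitrile sulfide to a nitrile.

Now atom by atom, so I can redraw this later without help. The nitrile sulfide, `[CH:6]#[N+:1][S-:7]`, is a chain of three heavy atoms: C6 is triple-bonded to N1, and N1 is singly bonded to S7. N1 carries the formal plus charge and S7 the formal minus charge. C6 bears one hydrogen and nothing else, so this end of the chain has no substituent. S7 is terminal and bears no further group either.

The nitrile, `COC[C:4]#[N:5]`, is methoxyacetonitrile, and it has no formal charges as drawn. Its cyano group is C4 triple-bonded to N5, with N5 terminal. C4 is attached to a methylene carbon, and that methylene carries a methoxy group through its oxygen, so the oxygen stands two bonds away from C4. The methoxymethyl group is the only substituent at either of the two reacting units that is heavier than a hydrogen.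

Pairing up the ends: C6 goes to N5, and S7 goes to C4. In words, the carbon end of the nitrile sulfide meets the nitrogen of the cyano group, and the sulfur end meets the cyano carbon.

The product, `COC[c:4]1[s:7][n:1][cH:6][n:5]1`, is a thiadiazole: a five-membered ring holding one sulfur, two nitrogens and two carbons. Walking round it from the substituted carbon gives C4, S7, N1, C6, N5, and back to C4. C4 keeps its methoxymethyl group and now stands between S7 and N5. C6 keeps its hydrogen and now stands between N1 and N5. The sulfur-nitrogen link of the nitrile sulfide stays in place as a ring connection. The formal charges are gone from the drawing.

C6-N1 and N5-C4 are triple bonds as drawn in the reactants, and both come down in bond order and remain as ring bonds. Nothing on the list of changes is a bond that breaks. Every atom of both reactants ends up in the one product.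

Counted from the complex of the two partners, the energies are electronic, at B3LYP-D3(BJ)/def2-SVP in the gas phase; how far a bond has come is measured by the share made of its change in Wiberg bond order from end to end of the path. This step's barrier is 10.1 kcal/mol and its reaction energy -49.2 kcal/mol. The saddle point in numbers: C6-N5 2.14 Å (bond order 0.26) and S7-C4 2.64 Å (bond order 0.23). At the saddle point the two forming bonds have come 20% of their way on the mean; its class, 58 steps computed alike, has a median of 20%, with eight of ten from 17% to 22%: this step lies inside that span. Of these steps the half with a reaction energy of -51.9 kcal/mol or under has its saddle points at a median of 18%, the other half at 21%: in this class the bonds have come less far at the saddle points of the more downhill steps; this step is of the less downhill half. Three classes, computed alike and ordered by their median reaction energies, each with that median and, behind it, the median of how far the bonds have come at its saddle points: this step's own class, 58 steps: -51.9 kcal/mol, 20%; 47 steps of the kind an uncatalysed four-centre hydrosilylation of an imine: -28.6 kcal/mol, 46%; 210 steps of the kind a loss of carbon dioxide from a 1,3,4-oxathiazol-2-one to a nitrile sulfide: +8.4 kcal/mol, 62%. On a next step of this step's class allow for 3 points to either side of the class's median: eight of ten or more of its steps lie within that; less far the more downhill that next step is.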